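The forecaster could see the drawn structures, the two bonds that change, the level and the medium; it could see no energy and no bond length from the calculation. The step on the page is `c12c([n:1]cn(c2=O)/N=C/c2ccccc2)cc(OC)cc1.[CH2:9](C(=O)NC)[Cl:4]>>c1(c2ccc(OC)cc2[n+:1]([CH2:9]C(NC)=O)cn1/N=C/c1ccccc1)=O.[Cl-:4]`. As drawn, the step is a displacement of halide from an alkyl halide by the ring nitrogen of a pyridine-type ring.

Look at the two molecules as a chemist would. The substrate has two fused six-membered rings: a benzene ring carrying a methoxy group, and a ring holding a carbonyl group and two nitrogens. One of those nitrogens carries an imine side chain ending in a phenyl ring. The other, N1, carries no substituent and is bonded to a ring carbon bearing hydrogen and to a ring-fusion carbon. In the chloroacetamide, C9 is a methylene carbon bonded to Cl4 and to the carbonyl carbon of a methyl amide. N1-C9 forms and C9-Cl4 breaks. Both reactants are neutral as drawn; the products are a cation with the positive charge on N1 and a chloride ion.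

The forecaster reasoned that turning two neutral molecules into a pair of opposite charges should be penalised and should push the barrier up. It reasoned that N1 should be a modest nucleophile pulled on by the ring carbonyl group and the imino substituent. The methoxy group was thought to offset this only slightly. The forecaster expected the amide carbonyl group to activate C9 toward attack from the back. It reasoned that the amide hydrogen could lean toward the departing chloride and lower the barrier. The forecaster expected the two partners to bind each other well before reaction, and it reasoned that part of that binding would be lost at the saddle point. The forecaster judged the balance of these effects and named a figure for the barrier. For the geometry, one would expect the carbon-chlorine bond to be stretched well beyond its normal length. The forecaster expected N1-C9 to be clearly longer than the final bond but well developed.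

OrbMol v2 (a neural network potential) supplied both geometries and energies. Barriers start from the two partners' complex, in gas-phase electronic energy, where nothing else is named. For this displacement the computation shows a barrier that comes to 38.6 kcal/mol. The blind forecast of 28.0 kcal/mol for the barrier lies 10.6 kcal/mol under the calculated value. The barrier comes from one initial conformer.

The next question is how the two changing bonds look at the transition state. Bond orders (Wiberg) and charges were taken from GFN2-xTB. The saddle point carries N1-C9 with a bond order of 0.42 at the saddle alongside C9-Cl4 with a bond order of 0.44. Turning to lengths, the optimised structure shows N1-C9 measuring 1.92 Å at the transition state. The forecast of 1.97 Å for N1-C9 is 0.05 Å longer than the calculated value. The cation shows N1-C9 of length 1.48 Å at the path's end. On the chlorine side, the chloroacetamide shows a C9-Cl4 length of 1.79 Å at the path's reactant end, and the saddle point shows a C9-Cl4 separation of 2.38 Å at the saddle. For this bond, the guess of 2.35 Å for C9-Cl4 is 0.03 Å shorter than the calculated value. The potential approximates ωB97M-V in def2-TZVPD.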